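The forecaster saw the reactants and the product as drawn and the list of bonds that change; it saw no number from any calculation. The reaction as drawn is `[O:10]=[CH:4]c1c(Nc2ccccc2)oc2ccc(Cl)cc2c1=O.C1C[N:5]([C:9]2CCCC[CH:7]=2)[C@H]([C:11]([OH:3])=O)C1>>c1cc(Nc2c(c(=O)c3cc(Cl)ccc3o2)[C@H:4]([OH:10])[C@H:7]2/[C:9](CCCC2)=[N+:5]2/[C@@H](CCC2)[C:11]([O-:3])=O)ccc1`.

In kind, the step is an addition of a proline enamine to an aldehyde.

What do the drawings settle? In the substrate, C4 is the formyl carbon and carries O10. In the cyclohexanone proline enamine, C7 is a ring carbon joined by a double bond to C9, and C9 bears N5. The carboxylic acid group on the proline ring holds H3 on O3. Between the two sides of the drawing, C4-C7 forms, O10-H3 forms and H3-O3 breaks. C9-C7 and O10-C4 each drop to a single bond, and N5-C9 turns into a double bond. The product has a positive charge on N5 and a negative charge on O3.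

How high should the barrier be? The forecaster reasoned that the acid would deliver its proton to the aldehyde oxygen during the addition. It argued that the charge separation could be tolerated in the gas phase only in that manner. The forecaster thought the anilino group would donate into the formyl group and make it a weaker acceptor. It judged that the pyranone carbonyl and the ring oxygen would keep the acceptor reasonably activated. The forecaster concluded that help from the acid should hold the barrier down, while the deactivation and the charge separation should raise it somewhat.

How long should the two forming bonds be at the transition state? The forecaster reasoned that an alkoxide could not develop in the gas phase without protonation. It pictured H3 near the centre between O3 and O10 and C4-C7 as a long bond. It expected that length to be typical of enamine addition to a carbonyl under acid assistance.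

What energy does the step need? Behind the structures and energies stands a neural network potential named OrbMol v2. The scale is gas-phase electronic energy, from the partners' complex. For the step as drawn, the calculation finds a reaction energy of 3.0 kcal/mol from the first minimum to the last. Next comes a barrier of 15.4 kcal/mol. The blind guess of 13.0 kcal/mol for the barrier lies 2.4 kcal/mol under the calculated value. A single arrangement and conformer of the partners was followed, and a lower one may exist.

What does the carbon framework look like at the transition state? Bond orders are Wiberg's, from GFN2-xTB. The product has a C4-C7 separation of 1.57 Å at the end of the path. The optimised transition state has a C4-C7 separation of 1.97 Å at the saddle. The guess of 2.00 Å for C4-C7 is 0.03 Å longer than the calculated value. The same bond carries a bond order of 0.46 for C4-C7. The bonds around it show a bond order of 1.31 for C9-C7, a bond order of 1.38 for N5-C9 and a bond order of 1.33 for O10-C4.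

Where does the proton stand? In the reactant, the acid group has H3-O3 measuring 0.98 Å at the path's reactant end. The saddle point has an H3-O3 length of 1.04 Å in the transition structure, with a bond order of 0.67 for H3-O3. The carboxyl group there shows a bond order of 1.24 for O3-C11.

The last question concerns the bond to the aldehyde oxygen. The product has O10-H3 of length 1.00 Å at the end of the path. The computed transition state has an O10-H3 distance of 1.48 Å at the saddle, with a bond order of 0.16 for O10-H3. The forecast of 1.30 Å for O10-H3 is 0.18 Å shorter than the calculated value. The potential approximates ωB97M-V in def2-TZVPD. The energy of the saddle point was lowered by three tenths of a kcal/mol, to agree with DFT on steps of this kind. Zero-point energy is left out of the electronic energies, while a hydrogen moves in this step. A hydrogen bond that is not drawn joins a hydrogen on nitrogen of the substrate to O10 at all three points.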